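How high is the barrier of the step `N([C@H](C(=O)Nc1ccc2c(c1)nc(o2)-c1ccc(C#N)cc1)C)(c1c(F)c(F)ccc1)[C:4]([O:1][C:7]([CH3:9])(C)C)=[O:6]>>N#Cc1ccc(cc1)-c1oc2ccc(NC(=O)[C@H](C)N([C:4]([OH:6])=[O:1])c3cccc(c3F)F)cc2n1.[CH2:9]=[C:7](C)C`, and how long are O1-C7 and C9-H9 at the saddle point?

The forecaster pictured O6 reaching back to take H9 from C9, with O1-C7 breaking in one concerted movement. As drawn, the step is a loss of isobutene from a tert-butyl carbamate. In the reactant, C4 carries a double bond to O6 and a single bond to O1. O1 is joined to C7, the carbon that bears C9 and two further methyl groups. As drawn, O6-H9 forms, and O1-C7 and C9-H9 break. C4-O6 turns into a single bond, C4-O1 becomes a double bond, and C7-C9 becomes double.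

The forecaster expected a strongly polarised transition state. It expected O1-C7 to stretch well ahead of the proton transfer. The forecaster pictured an ion-pair-like tert-butyl cation beside a carboxylate-like carbamate fragment. It reasoned that the tertiary centre would stabilise the positive charge well, so O1-C7 should be very long at the transition state. H9 was thought to be in flight and roughly shared between C9 and O6. The forecaster judged the cation-like methyl group to be quite acidic, and it expected a stretched C9-H9 bond on those grounds.

For the barrier, the forecaster reasoned that the nitrogen lone pair would make O6 more basic. It also reasoned that the difluorophenyl ring and the acylated alkyl carbon would reduce this donation and make the carbamate a better leaving group. It concluded that these effects would roughly offset each other. The remote benzoxazole and cyano groups should matter little. The forecaster argued that the gas phase would offer nothing to stabilise the charge separation. Zero-point loss from the stretched carbon-hydrogen bond should then take something off the electronic barrier. It assumed that the loosening of the breaking bond would offset the freezing of a few rotors. The forecaster inferred its free energy barrier from these terms.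

Both geometries and energies were computed with OrbMol v2, which is a neural network potential. The potential imitates ωB97M-V with def2-TZVPD. Each electronic energy holds a correction from a small network taught on like steps at the potential's target DFT level. Gas-phase free energy (1 atm, 298 K, Grimme's treatment of low modes) is meant, measured from the minimum on the reactant side. For the step as drawn, the computation shows a 33.4 kcal/mol barrier. The blind guess of 34.0 kcal/mol for the barrier lies 0.6 kcal/mol over the calculated value. Next comes a reaction energy of 4.8 kcal/mol from one end of the path to the other, with the products still together as one complex. The path was traced from one initial conformer.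

Now the bonds. The Wiberg bond orders come from GFN2-xTB. The bonds that form or break carry a bond order of 0.25 for O6-H9 at the saddle point, a bond order of 0.19 for O1-C7 and a bond order of 0.56 for C9-H9. H9 is thus still bound more to C9 than to O6, and is less evenly shared than the forecaster expected. The bonds around C4 and C7 come next, with a bond order of 1.38 for C4-O6, a bond order of 1.37 for C4-O1 and a bond order of 1.35 for C7-C9.

On the oxygen side, the computed geometries have an O6-H9 length of 1.44 Å in the transition structure and O6-H9 measuring 0.98 Å at the path's end. The carbon-oxygen bond to the tertiary centre appears in the calculation with O1-C7 measuring 1.47 Å in the path's first minimum and O1-C7 measuring 2.21 Å in the transition state. The guess of 2.25 Å for O1-C7 is 0.04 Å longer than the calculated value. For the departing hydrogen, the optimised structures have a C9-H9 separation of 1.09 Å at the path's reactant end and C9-H9 measuring 1.23 Å at the transition state. The forecast of 1.30 Å for C9-H9 is 0.07 Å longer than the calculated value. A hydrogen bond that is not drawn joins a hydrogen on nitrogen to O1 at all three points. The thermal terms were taken from the uncorrected potential.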